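`O=[C:5]=[CH:3]Cl.C[Si](C)(C)OC[CH:6]=[O:7]>>C[Si](C)(C)OC[C@H:6]1[C@@H:3](Cl)[C:5](=O)[O:7]1`

`O=[C:5]=[CH:3]F.C[Si](C)(C)OC[CH:6]=[O:7]>>C[Si](C)(C)OC[C@H:6]1[C@@H:3](F)[C:5](=O)[O:7]1`

As drawn, from left to right, either reaction is a [2+2] cycloaddition of a ketene with a carbonyl compound to a beta-lactone.

A single substituent separates the two structures: the chloro member bears a chlorine atom on C3, and the fluoro member bears a fluorine atom at that position. Each member joins two molecules. One is a monohalogenated ketene, in which C3 carries the halogen and a hydrogen and is double-bonded to C5, and C5 is double-bonded to the ketene oxygen. The other molecule is common to both members, a silyl ether of glycolaldehyde. Its aldehyde carbon C6 is double-bonded to O7 and carries a hydrogen and a methylene group, and that methylene group carries an oxygen bonded to a trimethylsilyl group. In both reactions two bonds form, C3-C6 and C5-O7. C3-C5 drops to a single bond, and C6-O7 drops to a single bond. The halogen sits directly on C3, an atom that gains a bond to C6. Each product is a beta-lactone, a four-membered ring of three carbons and one oxygen. In that ring C5 carries the carbonyl oxygen, C3 the halogen and C6 the silyloxymethyl chain.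

The barriers are told in electronic energy, in the gas phase; both levels are asked on one set of geometries, optimised at B3LYP-D3(BJ)/def2-SVP; which barrier is the lower is said only for gaps over 1.0 kcal/mol; the zero of both barriers is the separated molecules.

At M06-2X/def2-TZVP, the chloro member has a barrier of 16.6 kcal/mol and the fluoro member one of 11.0 kcal/mol; the fluoro member's is the lower by 5.6 kcal/mol.

The chloro member's barrier stands at 15.7 kcal/mol and the fluoro member's at 10.1 kcal/mol at ωB97M-V/def2-TZVP; the gap is 5.6 kcal/mol, and the lower barrier is the fluoro member's.

Between M06-2X/def2-TZVP and ωB97M-V/def2-TZVP the two barriers move by -0.9 kcal/mol (the chloro member) and -0.9 kcal/mol (the fluoro member): taken as the fluoro member's barrier less the chloro member's, the gap is -5.6 kcal/mol before the change and after, no move to the tenth.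

With 461 pairs of 357 reactions of this class counted, the median size of a barrier's move is 1.0 kcal/mol, that of a gap's move 0.2 kcal/mol; 0.6 kcal/mol or less holds for eight of ten gaps; 335 of the pairs have a gap that is called at M06-2X/def2-TZVP: at ωB97M-V/def2-TZVP the order is kept in 322 of these, turned round in none and too close to call in 13; this pair is among those counted.

As for a further pair of this class, the gap at ωB97M-V/def2-TZVP is estimated as the gap at M06-2X/def2-TZVP, plus or minus 0.6 kcal/mol in eight cases of ten; a barrier by itself moves by 1.0 kcal/mol in the median, at least twice as far as a gap (0.2 kcal/mol); what is counted is how the change of level carries through a pair, not the error of either level.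

With 0.0 kcal/mol, the move of this pair's gap lies within the 0.6 kcal/mol that eight of ten keep; the pair's order holds: the fluoro member has the lower barrier at M06-2X/def2-TZVP and at ωB97M-V/def2-TZVP.

How often such an estimate holds was counted on some computed cases of the class; for further cases it may hold less often.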